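`CC[C:8]#[N+:9][CH2-:2].C[C:6](C)=[CH:3]C(=O)C(F)(F)F`

Two bonds have to be made here, C8-C6 and C2-C3, and you can read both off the labelled reaction: `CC[C:8]#[N+:9][CH2-:2].C[C:6](C)=[CH:3]C(=O)C(F)(F)F>>CC[C:8]1=[N:9][CH2:2][C@H:3](C(=O)C(F)(F)F)[C:6]1(C)C`. As drawn, from left to right, this step is a 1,3-dipolar cycloaddition of a nitrile ylide to an alkene.

What is each molecule? On the left, `[CH2-:2][N+:9]#[C:8]CC` is the nitrile ylide, a chain of three heavy atoms: C8, N9 and the methylene end C2. C8 carries an ethyl group and shares a triple bond with N9. N9 bears a formal positive charge and C2 a formal negative charge. The partner, `C[C:6](C)=[CH:3]C(=O)C(F)(F)F`, is the alkene, and it is also a ketone. What sits on its two alkene carbons? C6 carries two methyl groups. C3 carries one hydrogen and the carbonyl carbon of the ketone, and that carbonyl carbon bears a trifluoromethyl group.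

And on the right? There, `CC[C:8]1=[N:9][CH2:2][C@H:3](C(=O)C(F)(F)F)[C:6]1(C)C` is a neutral molecule built on a five-membered ring with one nitrogen in it. Take the new bonds in turn. C8-C6 joins the ethyl-bearing carbon of the ylide to the alkene carbon with the two methyl groups. C2-C3 joins the methylene end to the alkene carbon with the ketone group. Is any bond gone altogether? You will find none: each atom keeps the partners it had on the left. C6-C3 drops to a single bond. The triple bond of the ylide appears in the ring as a carbon-nitrogen double bond, and the formal charges are gone. C3 now has four different substituents, and the product is drawn with one defined configuration there.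

A reaction energy is the difference between the separate, relaxed molecules of the two sides; the comparison is of electronic energies in the gas phase; only the level of the energy changes: the geometries are those of B3LYP-D3(BJ)/def2-SVP. The reaction energy of this step is -69.0 kcal/mol at M06-2X/def2-TZVP, -73.2 kcal/mol at ωB97M-V/def2-TZVP: the reaction energy shifts by -4.2 kcal/mol. Within the class, over 262 counted steps, the median shift is -3.8 kcal/mol, with eight of ten between -4.3 kcal/mol and -3.4 kcal/mol; this step, one of those counted, lies inside that span. On a further step of the class, take 3.8 kcal/mol off its reaction energy at M06-2X/def2-TZVP to estimate the one at ωB97M-V/def2-TZVP, usually to within 0.5 kcal/mol (how far the span above reaches from its median); such a margin covers the move from one level to the other and says nothing of the error left at the second. For this step the rule yields -69.0 kcal/mol less 3.8 kcal/mol, that is -72.8 kcal/mol; the calculation at ωB97M-V/def2-TZVP has -73.2 kcal/mol; 0.4 kcal/mol apart, inside the margin.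

How often such an estimate holds was counted on some computed cases of the class; for further cases it may hold less often.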